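`CC(C)/[CH:4]=[S+:6]/[O-:7].FC(F)(F)[C:9]#[CH:2]>>CC(C)[C@H:4]1[S:6][O:7][CH:2]=[C:9]1C(F)(F)F`

`O=[N+]([O-])c1ccc(/[CH:4]=[S+:6]/[O-:7])cc1.FC(F)(F)[C:9]#[CH:2]>>O=[N+]([O-])c1ccc([C@@H:4]2[S:6][O:7][CH:2]=[C:9]2C(F)(F)F)cc1`

The two reactions shown share their class: either one, taken from left to right as drawn, is a 1,3-dipolar cycloaddition of a sulfine (a thiocarbonyl oxide) to an alkyne.

One group separates the two reactions: the substituent on C4 is an isopropyl group in the isopropyl member and a 4-nitrophenyl group in the 4-nitrophenyl member. The left-hand side of each reaction holds two molecules. One is the sulfine, in which C4 is doubly bonded to the positively charged S6, and S6 carries the negatively charged O7. The other is the alkyne, with a triple bond between C9, which bears the trifluoromethyl group, and the terminal carbon C2. The right-hand side of each reaction holds one neutral molecule, a five-membered ring that runs through C4, S6, O7, C2 and C9. In both members, the right-hand side has two bonds that the left-hand side lacks: C4-C9 and O7-C2. Neither reaction as drawn separates any pair of bonded atoms, but C4-S6 drops to a single bond and C9-C2 drops to a double bond. The formal charges on S6 and O7 are gone. On both sides of each reaction, the changed group stands directly on C4, an atom whose bonds change. In the 4-nitrophenyl group, the nitro group stands para to the ring carbon bonded to C4, further off from the atoms whose bonds change.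

For both members the reaction energy is taken between the separate, relaxed molecules of the two sides, right-hand side less left-hand side; lower means more negative or less positive, and a lower member is named only where the two differ by more than 1.0 kcal/mol; the four reaction energies are computed at B3LYP-D3(BJ)/def2-SVP for the gas phase; reactants and products keep the structures optimised at B3LYP-D3(BJ)/def2-SVP, where their harmonic frequencies are computed as well; in the zero-point-corrected energy each molecule's electronic energy is raised by the zero-point energy of its harmonic vibrations.

The isopropyl member's reaction energy in electronic energy amounts to -75.5 kcal/mol, the 4-nitrophenyl member's to -70.3 kcal/mol: a difference of 5.2 kcal/mol, and the isopropyl member lies lower.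

Taken in the zero-point-corrected energy, the reaction energy is -70.8 kcal/mol in the isopropyl member's case and -66.0 kcal/mol in the 4-nitrophenyl member's, so that the isopropyl member lies 4.8 kcal/mol lower.

On paper, the 4-nitrophenyl member's reaction forwards and the isopropyl member's backwards add up to an exchange, whose energy is the 4-nitrophenyl member's reaction energy less the isopropyl member's.

From electronic energy to the zero-point-corrected energy, +4.7 kcal/mol is the shift of the isopropyl member's reaction energy and +4.3 kcal/mol that of the 4-nitrophenyl member's; the difference between the two changes by 0.4 kcal/mol, from +5.2 kcal/mol to +4.8 kcal/mol.

In this class, where 566 pairs of 461 reactions are counted, the median sizes are 4.3 kcal/mol for the shift of a reaction energy and 0.2 kcal/mol for the change of a difference; in eight pairs out of ten the change stays at 0.3 kcal/mol or less; a lower member can be named in electronic energy in 435 pairs: in the zero-point-corrected energy the same member is lower in 422, the other in none, and the call is too close in 13; this pair was itself counted.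

If the pair is a new one of this class, the difference in the zero-point-corrected energy can be put equal to the one in electronic energy, a rule that is off by 0.3 kcal/mol or less eight times out of ten; in 422 of the 435 ranked pairs the lower member stays the same; single reaction energies are shifted at least twice as much, 4.3 kcal/mol against 0.2 kcal/mol in the median; agreement between the two settings is counted; the accuracy of the harmonic treatment is a separate matter.

In this pair the difference changes by 0.4 kcal/mol, outside the rule's 0.3 kcal/mol; the ranking is the same both times: the isopropyl member lies lower in electronic energy and in the zero-point-corrected energy.

How often such an estimate holds was counted on some computed cases of the class; for further cases it may hold less often.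

A basis as small as def2-SVP describes oxidised sulfur poorly. The electronic reaction energies are better taken from ωB97M-V/def2-TZVP, which on the same geometries gives -61.2 kcal/mol for the isopropyl member and -59.9 kcal/mol for the 4-nitrophenyl member. With zero-point energy, by the same corrections as above, they become -56.5 kcal/mol for the isopropyl member and -55.6 kcal/mol for the 4-nitrophenyl member, so there the two reaction energies are too close to rank.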